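The 4-bromophenyl member: `C[S@:7](=[O:4])[CH2:8][CH2:1]c1ccc(Br)cc1>>C[S:7][OH:4].Brc1ccc([CH:1]=[CH2:8])cc1`. The 2-methoxyphenyl member: `COc1ccccc1[CH2:1][CH2:8][S@@:7](C)=[O:4]>>COc1ccccc1[CH:1]=[CH2:8].C[S:7][OH:4]`. Taken from left to right as drawn, each of the two reactions is a sulfoxide syn elimination.

The reacting atoms are the same in both reactions, and so are their labels. On the left-hand side of the 4-bromophenyl member and of the 2-methoxyphenyl member stands one molecule, a sulfoxide: sulfur S7 bears oxygen O4, a methyl group and a two-carbon chain, with C8 bound to S7 and C1 bound to C8 and to the aromatic ring. H1 is one of the hydrogens on C1. Each right-hand side holds two molecules. One has S7 bound to the methyl group and to O4, with the former H1 now on O4. The other is an alkene made up of C1 and C8, with the ring on C1. H1-O4 forms. H1-C1 breaks, and C8-S7 breaks. C1-C8 rises to a double bond, and S7-O4 drops to a single bond. The one group that is changed is the aryl group on C1, an atom whose bonds change. On the left-hand side it shares C1 with H1, and on the right-hand side it stands on the alkene carbon C1. In the 4-bromophenyl member the bromine stands on the ring position opposite the attachment to C1, further off from the reacting atoms. In the 2-methoxyphenyl member the methoxy group stands on the ring carbon next to that attachment.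

Lower means further towards the negative; at 1.0 kcal/mol or less apart, two reaction energies are too close to call; either member's reaction energy is a difference between the separate, relaxed molecules of the two sides: right-hand side less left-hand side; the reaction energies compared are electronic ones, from the single level B3LYP-D3(BJ)/def2-SVP; in the solvent model no structure is relaxed again: reactants and products stand as optimised in the gas phase. Taken in the gas phase, the reaction energy is 10.9 kcal/mol in the 4-bromophenyl member's case and 12.2 kcal/mol in the 2-methoxyphenyl member's, so that the 4-bromophenyl member lies 1.3 kcal/mol lower. The reaction energies in a conductor-like polarizable continuum model of toluene are 11.3 kcal/mol (the 4-bromophenyl member) and 12.5 kcal/mol (the 2-methoxyphenyl member); the difference comes to 1.2 kcal/mol, and the lower value belongs to the 4-bromophenyl member. Subtracting the 4-bromophenyl member's reaction energy from the 2-methoxyphenyl member's gives the energy of a formal exchange: the 2-methoxyphenyl member's reaction forwards, the 4-bromophenyl member's backwards. The shifts from the gas phase to the conductor-like model of toluene are +0.4 kcal/mol (the 4-bromophenyl member) and +0.3 kcal/mol (the 2-methoxyphenyl member); with its sign, the difference is +1.3 kcal/mol before and +1.2 kcal/mol after the change, 0.1 kcal/mol apart. In this class, where 80 pairs of 76 reactions are counted, the median sizes are 0.3 kcal/mol for the shift of a reaction energy and 0.5 kcal/mol for the change of a difference; in eight pairs out of ten the change stays at 0.9 kcal/mol or less; 46 pairs can be ranked in the gas phase, and in the conductor-like model of toluene the ranking is unchanged in 43, reversed in none and lost, as too close, in 3; this pair was itself counted for the class. Looking ahead to the next pair of this class, no correction is applied: the difference in the gas phase is taken over in the conductor-like model of toluene, and eight times out of ten that misses by 0.9 kcal/mol or less; in 43 of the 46 ranked pairs the lower member stays the same; single reaction energies are shifted no more than differences in this class: 0.3 kcal/mol against 0.5 kcal/mol in the median; the accuracy of the continuum model is not what these counts test. This pair: a change of 0.1 kcal/mol in the difference, within the 0.9 kcal/mol that covers eight pairs in ten; the ranking is the same both times: the 4-bromophenyl member lies lower in the gas phase and in the conductor-like model of toluene.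

How often such an estimate holds was counted on some computed cases of the class; for further cases it may hold less often.

The def2-SVP basis is too small for the bonds of oxidised sulfur. The gas-phase reaction energies are better taken from ωB97M-V/def2-TZVP, which on the same geometries gives +18.2 kcal/mol for the 4-bromophenyl member and +20.0 kcal/mol for the 2-methoxyphenyl member.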